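How high is the barrier of this ring opening, and how far does its value depend on the calculation?

Start with the groups on and next to the reacting atoms, in the step as drawn: `[H]/N=C1/[CH-:8][C@H:9](N)[N+:7]1=C>>[H]/N=C(/[CH:8]=[CH:9]/N)[N:7]=C`. In this step a carbon-nitrogen bond breaks and a carbon-carbon single bond becomes a double bond; the steps of its class, steps that start from one molecule, taken from a public data set and computed anew, all share this pattern of bonds between the same elements. Of a structure only the changing bonds, and which of them have an atom in common, decide on membership; 10 non-hydrogen atoms is the largest member's size.

The reactant is a four-membered ring built from C8, C9, N7 and one unlabelled carbon. That unlabelled carbon lies between C8 and N7 and carries an imine group outside the ring, whose nitrogen bears one hydrogen. C8 bears one hydrogen and the formal negative charge. C9, its neighbour, is a stereocentre with one hydrogen and an amino group. N7 bears the formal positive charge, and outside the ring it is double-bonded to a methylene end.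

C9-N7 breaks, and the ring opens. C8-C9 rises to a double bond. The product is an open chain, neutral at every atom. Across its new double bond, drawn trans, C8 bears one hydrogen and the imine carbon, and C9 bears one hydrogen and the amino group. N7 now bears the imine carbon and the methylene end.

Barriers from the minimum at the reactant end of the path, in electronic energy, in the gas phase, on geometries optimised at B3LYP-D3(BJ)/def2-SVP. The barrier of this step: 3.3 kcal/mol at M06-2X/def2-TZVP; 2.7 kcal/mol at ωB97M-V/def2-TZVP; the move, -0.6 kcal/mol. Of its class 87 steps are computed alike: for them that move has a median of -0.9 kcal/mol, and eight of ten lie between -1.5 kcal/mol and -0.3 kcal/mol: this step lies inside that span. For a next step computed alike expect the barrier at ωB97M-V/def2-TZVP within 0.6 kcal/mol of its barrier at M06-2X/def2-TZVP plus the class's median: in the class itself that held for eight of ten or more of the steps. With nothing added this step's barriers at M06-2X/def2-TZVP and at ωB97M-V/def2-TZVP lie 0.6 kcal/mol apart; with the median added the sum reads 2.4 kcal/mol and misses by 0.3 kcal/mol: within the allowance. The 87 steps counted include this step.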